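`c1cnc2c[cH:6][c:7](-[c:4]3[c:1](-[c:10]4[c:8](ccc[cH:2]4)[O:5]C)[n:3]nn3-c3nc(ccc3)C)cc2n1`

The part that moves is the bond C10-C1, which joins a benzene ring to a triazole ring in this molecule: `c1cnc2c[cH:6][c:7](-[c:4]3[c:1](-[c:10]4[c:8](ccc[cH:2]4)[O:5]C)[n:3]nn3-c3nc(ccc3)C)cc2n1`. No bond forms or breaks: this is a biaryl-type turn through the plane. On the benzene side, C10 is flanked by C2 and C8; on the triazole side, C1 is flanked by N3 and C4. Next to the axis, C8 bears a methoxy group, C2 bears a hydrogen, C4 bears an aryl ring and N3 is bare. The ring system on C4 is a quinoxaline, attached through C7 on its carbocyclic ring, and the triazole nitrogen bonded to C4 carries a pyridine ring with a methyl group. The quinoxaline and the pyridine stand on neighbouring atoms of the triazole, and the quinoxaline lies directly beside the turning bond. The origin of both geometries and energies is the neural network potential OrbMol v2.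

The drawing leaves several matters open. As the benzene ring swings through the plane of the triazole, which flanking atoms meet? How far does the twist between the rings travel? How tight are the contacts on each flank? Does the bond about which everything turns respond? Does the quinoxaline stay still while its neighbour passes? How tall is the barrier, and do the start and the end lie level?

The saddle point settles the first matter: at the saddle point C8 faces N3 and C2 faces C4. The twist of one ring against the other moves from about 60° through 1° at the transition state to about 70°. The torsion angle C8-C10-C1-C4 is -178° in the transition state. The contacts can then be read on opposite flanks of the benzene ring. Where C8 passes N3, the nearest approach is O5···N3 at 2.65 Å. At the transition state, where C2 meets C4, H2···C7 is down to 2.35 Å. The bond under rotation can be followed through the same points. C10-C1 is 1.47 Å before the turn, 1.48 Å in the transition state and 1.47 Å after the turn.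

The energies complete the account. The measure is gas-phase electronic energy, from the starting form. The path from the starting form to the saddle point carries a barrier of 4.7 kcal/mol. The path was traced from one starting conformer. The end minus the start comes to 0.4 kcal/mol, and the two count as level. The potential approximates ωB97M-V in def2-TZVPD. A further motion accompanies the path: the group joined through C4-C7 turns as well. The passage with C8 facing C4 was not computed.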